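What happens, bond by bond, when the sulfide and the chloro ester below react, and how high is the barrier on the way? In `COC(=O)CC[S:2]C` the sulfur S2 carries a methyl group and a two-carbon chain that ends in a methyl ester. In `COC(=O)[CH2:8][Cl:9]` the methylene carbon C8 carries the chlorine Cl9 and an ester group, and its other two positions hold hydrogen atoms. The whole reaction is written `COC(=O)CC[S:2]C.COC(=O)[CH2:8][Cl:9]>>COC(=O)CC[S@@+:2](C)[CH2:8]C(=O)OC.[Cl-:9]`. The step drawn here, read from left to right, is a bimolecular alkylation of a sulfide by an alkyl halide to a sulfonium salt. The drawn structures show that S2-C8 forms and C8-Cl9 breaks; S2 ends up with three carbon groups and a positive charge, and the chlorine leaves as chloride with a negative charge.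

From these structures alone one would expect S2 to attack C8 from the back side and to displace the chloride in a single passage over one saddle point. The forecaster reasoned that bond making and bond breaking would run side by side, with neither one clearly ahead. It reasoned that a neutral pair going over to an ion pair should have a transition state roughly midway. The forecaster argued that the carbonyl group next to C8 should make this attack easier than attack on a simple alkyl chloride. The forecaster thought that creating charge should still demand reorganisation of the atoms. The forecaster weighed these two points and guessed a value for the barrier.

Following the path takes a convention for its energies. The level is B3LYP-D3(BJ)/ma-def2-SVP (with p functions on hydrogen) in a conductor-like polarizable continuum model of acetonitrile and the energies are given in electronic energy, unless something else is named; a barrier is counted from the complex of the two partners; the geometries were optimised in that medium too. By bond order is meant the Wiberg bond order in the IAO basis. The atoms to watch are C8 and its two neighbours S2 and Cl9. At 25% of the stretch of the path in which the bonds change the electronic energy at B3LYP-D3(BJ)/ma-def2-SVP (with p functions on hydrogen) in a conductor-like polarizable continuum model of acetonitrile is 10.1 kcal/mol above the complex of the two partners, with S2-C8 at 2.65 Å (bond order 0.18), C8-Cl9 at 2.11 Å (0.70).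

Where does the transition state lie? The transition state lies at 46% of the stretch of the path in which the bonds change. The blind forecast that the transition state would be central holds: the two forming and breaking bonds have made 48% of their change in bond order at the transition state, on average: by that measure (under 40% early, over 60% late) it is central; where it lies on the way, in per cent of the stretch, is another measure.

How high is that transition state? The calculation finds a barrier of 21.7 kcal/mol in electronic energy above the complex of the two partners at ωB97M-V/def2-TZVP//B3LYP-D3(BJ)/ma-def2-SVP (with p functions on hydrogen) in a conductor-like polarizable continuum model of acetonitrile. The path itself has a barrier of 13.5 kcal/mol in electronic energy above the complex of the two partners at B3LYP-D3(BJ)/ma-def2-SVP (with p functions on hydrogen) in a conductor-like polarizable continuum model of acetonitrile. The blind forecast of 20.0 kcal/mol for the barrier in electronic energy above the complex of the two partners at B3LYP-D3(BJ)/ma-def2-SVP (with p functions on hydrogen) in a conductor-like polarizable continuum model of acetonitrile was 6.5 kcal/mol too high.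

On the form of the path, the blind forecast that the path would run in one stage holds: the path has a single stage. Now the sequence of the two bond changes. The forecast that the two bonds would change together along the path is left without a verdict here.

Beyond the transition state, the atoms to read are again S2, C8 and Cl9. At 72% of the stretch of the path in which the bonds change the electronic energy at B3LYP-D3(BJ)/ma-def2-SVP (with p functions on hydrogen) in a conductor-like polarizable continuum model of acetonitrile is 8.2 kcal/mol above the complex of the two partners, with S2-C8 at 2.17 Å (bond order 0.71), C8-Cl9 at 2.59 Å (0.17). The point at 72% of that stretch is not the path's end: its energy stands 18.4 kcal/mol above the minimum at the product end of the path. The step has a reaction energy in electronic energy between the minima at the two ends of the path at B3LYP-D3(BJ)/ma-def2-SVP (with p functions on hydrogen) in a conductor-like polarizable continuum model of acetonitrile that comes to -10.2 kcal/mol.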